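`C[S:8]Cc1ccccc1Cl.C#C[CH2:5][Br:9]`

Look first at what sits on the reacting atoms. S8 carries a methyl group and a methylene that leads to a benzene ring, and that ring has a chlorine on the carbon next to the point of attachment. C5 is a methylene with an alkyne on one side and Br9 on the other. Here is the step as drawn: `C[S:8]Cc1ccccc1Cl.C#C[CH2:5][Br:9]>>C#C[CH2:5][S@+:8](C)Cc1ccccc1Cl.[Br-:9]`.

The step drawn here, read from left to right, is a bimolecular alkylation of a sulfide by an alkyl halide to a sulfonium salt. Read the two sides against each other. S8-C5 forms and C5-Br9 breaks. S8 ends with three carbon neighbours and a positive charge, and Br9 ends as an anion.

How high is the barrier of this saddle point? And how many numbers can that one saddle point carry once you change the kind of energy, the level and the medium?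

Here is our reference: the level is ωB97M-V/def2-TZVP//B3LYP-D3(BJ)/ma-def2-SVP (with p functions on hydrogen) in a conductor-like polarizable continuum model of acetonitrile and the energies are given in electronic energy, unless something else is named; a barrier is counted from the separated molecules; the geometries were optimised in that medium too. On that footing the calculation gives a 17.0 kcal/mol barrier in electronic energy above the separated molecules at ωB97M-V/def2-TZVP//B3LYP-D3(BJ)/ma-def2-SVP (with p functions on hydrogen) in a conductor-like polarizable continuum model of acetonitrile.

Now walk through the kinds of energy. Next comes a 17.0 kcal/mol barrier in electronic energy with zero-point energy above the separated molecules at ωB97M-V/def2-TZVP//B3LYP-D3(BJ)/ma-def2-SVP (with p functions on hydrogen) in a conductor-like polarizable continuum model of acetonitrile. After that stands a 17.3 kcal/mol barrier in enthalpy above the separated molecules at ωB97M-V/def2-TZVP//B3LYP-D3(BJ)/ma-def2-SVP (with p functions on hydrogen) in a conductor-like polarizable continuum model of acetonitrile. What about free energy? You now read a 27.8 kcal/mol barrier in free energy (harmonic, 1 atm) above the separated molecules at ωB97M-V/def2-TZVP//B3LYP-D3(BJ)/ma-def2-SVP (with p functions on hydrogen) in a conductor-like polarizable continuum model of acetonitrile.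

What are low modes after Grimme? The entropy of each vibration is placed between that of a harmonic oscillator and that of a free rotor, the softer the vibration the closer to the rotor, while zero-point energy and enthalpy stay harmonic. With that treatment you get a 29.5 kcal/mol barrier in free energy (low modes after Grimme, 1 atm) above the separated molecules at ωB97M-V/def2-TZVP//B3LYP-D3(BJ)/ma-def2-SVP (with p functions on hydrogen) in a conductor-like polarizable continuum model of acetonitrile.

And the standard state? Change it and you find a 25.9 kcal/mol barrier in free energy (harmonic, 1 M) above the separated molecules at ωB97M-V/def2-TZVP//B3LYP-D3(BJ)/ma-def2-SVP (with p functions on hydrogen) in a conductor-like polarizable continuum model of acetonitrile. Beside that stands a 27.7 kcal/mol barrier in free energy (low modes after Grimme, 1 M) above the separated molecules at ωB97M-V/def2-TZVP//B3LYP-D3(BJ)/ma-def2-SVP (with p functions on hydrogen) in a conductor-like polarizable continuum model of acetonitrile.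

Now keep the geometries and vary the level: with the saddle point and the minima on both sides kept as optimised at B3LYP-D3(BJ)/ma-def2-SVP (with p functions on hydrogen), the barrier in electronic energy above the separated molecules in a conductor-like polarizable continuum model of acetonitrile comes to 7.5 kcal/mol at B3LYP-D3(BJ)/ma-def2-SVP (with p functions on hydrogen), 8.1 kcal/mol at B3LYP-D3(BJ)/def2-TZVP, 16.5 kcal/mol at M06-2X/def2-TZVP and 17.0 kcal/mol at ωB97M-V/def2-TZVP.

Where does the medium come in? Going from the gas phase to a conductor-like polarizable continuum model of dichloromethane at B3LYP-D3(BJ)/ma-def2-SVP (with p functions on hydrogen), both on the geometries optimised in a conductor-like polarizable continuum model of acetonitrile, in electronic energy, lowers the barrier, counted from the separated molecules, by 7.3 kcal/mol. Likewise, going from the gas phase to a conductor-like polarizable continuum model of acetonitrile at B3LYP-D3(BJ)/ma-def2-SVP (with p functions on hydrogen), both on the geometries optimised in a conductor-like polarizable continuum model of acetonitrile, in electronic energy, lowers the barrier, counted from the separated molecules, by 8.4 kcal/mol. And going from the gas phase to a conductor-like polarizable continuum model of water at B3LYP-D3(BJ)/ma-def2-SVP (with p functions on hydrogen), both on the geometries optimised in a conductor-like polarizable continuum model of acetonitrile, in electronic energy, lowers the barrier, counted from the separated molecules, by 8.6 kcal/mol.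

Where does the step lead? The path closes with a reaction energy of -9.2 kcal/mol in electronic energy between the minima at the two ends of the path at B3LYP-D3(BJ)/ma-def2-SVP (with p functions on hydrogen) in a conductor-like polarizable continuum model of acetonitrile. The step shows a reaction energy of -8.7 kcal/mol in electronic energy between the minima at the two ends of the path at ωB97M-V/def2-TZVP//B3LYP-D3(BJ)/ma-def2-SVP (with p functions on hydrogen) in a conductor-like polarizable continuum model of acetonitrile.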